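How far along its path does the saddle point of this step lie, and where does that place the step among the others of its class?

At the reactant end of the path, before any bond has started to change, the two molecules are those on the left of this equation: `Br[C:3]([CH:6]=[C:8]=[O:10])=[O:7].C[C:4]#[CH:2]>>C[c:4]1[o:7][c:3](Br)[cH:6][c:8](=[O:10])[cH:2]1`. As drawn, from left to right, this step is a [4+2] cycloaddition of an alpha-oxoketene with an alkyne to a 4H-pyran-4-one.

One reactant, `Br[C:3]([CH:6]=[C:8]=[O:10])=[O:7]`, is an acyl bromide that carries a ketene unit. C3 bears the bromine atom and is doubly bonded to O7, and a single bond joins C3 to C6. C6 carries one hydrogen and is doubly bonded to C8, and C8 is doubly bonded to O10. Read along the chain, O7, C3, C6 and C8 are four atoms linked by a double, a single and a double bond. The other reactant, `C[C:4]#[CH:2]`, is propyne: C4 and C2 share a triple bond, C4 bears the methyl group, and C2 is the terminal carbon with its hydrogen.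

The product, `C[c:4]1[o:7][c:3](Br)[cH:6][c:8](=[O:10])[cH:2]1`, has a six-membered ring with one oxygen atom in it. Going round, the ring runs O7, C3, C6, C8, C2, C4 and back to O7.

Two bonds form, and none breaks. O7-C4 is a new bond, from the oxygen of the acyl group to the alkyne carbon with the methyl group. C8-C2 is a new bond, from the ketene carbon that carries O10 to the alkyne carbon with the hydrogen. Around the ring, O7-C3 drops to a single bond, C3-C6 rises to a double bond and C6-C8 drops to a single bond. C4-C2 goes from a triple bond to a double bond. O10-C8 is drawn as a double bond on both sides of the equation.

Bromine stays on C3, the neighbour of O7, and the methyl group stays on C4, the other neighbour of O7 in the product. The two ring carbons on either side of the oxygen therefore carry bromine and methyl. C6 and C2, the two neighbours of C8 in the ring, each carry one hydrogen.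

At B3LYP-D3(BJ)/def2-SVP in the gas phase: electronic energies, counted from the complex of the two partners; a bond's progress is the share made of its change in Wiberg bond order between the path's two ends. The barrier comes to 16.5 kcal/mol, the reaction energy to -47.0 kcal/mol. At the saddle point O7-C4 measures 2.45 Å (bond order 0.08) and C8-C2 measures 1.85 Å (bond order 0.50). At the saddle point the two forming bonds have come 27% of their way on the mean; its class, 244 steps computed alike, has a median of 24%, with eight of ten from 15% to 27%: this step lies at the upper edge of that span, within a point of its end. Up to a reaction energy of -58.4 kcal/mol, their median, these steps make up the more downhill half, with saddle points at a median of 23%; the other half at 25%: in this class the bonds have come less far at the saddle points of the more downhill steps; this step is of the less downhill half. The 154 classes computed alike, cut in three by their median reaction energies: in the most downhill third (-108.0 kcal/mol to -35.0 kcal/mol) the classes' saddle points lie at a median of 26%, in the middle third at 39%, in the third at the uphill end (-10.0 kcal/mol to +38.3 kcal/mol) at 51%; this step's class, at -58.4 kcal/mol, is of the first third; for related steps textbooks know this direction, the more downhill the earlier the saddle point, as the Hammond postulate. Over the steps of this step's class the bond in O7-C4's place is the further along at the saddle point in 0 of every 100, the one in C8-C2's place in 67; in 33 the two are level or no call can be made; in this step C8-C2 is the further along. Within 9 points of the median of this step's class: there lie eight of ten or more of its steps, and so much a next step of the class has to allow for; less far the more downhill that next step is.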